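The reactant `[CH2:7]=[CH:9]/[CH:8]=[CH:6]/COC[CH:2]=[CH2:1]` holds two carbon pi systems in one chain. The four carbons C6, C8, C9 and C7 make up a diene with a free methylene end at C7, and C2 and C1 are a terminal vinyl group. C6 and C2 each carry a methylene group, and these two methylene groups are joined through an ether oxygen, so a chain of three atoms links the diene end C6 to the alkene carbon C2. No further substituent sits on any of the six reacting carbons. With its labels the step reads `C(OC[CH:2]=[CH2:1])/[CH:6]=[CH:8]/[CH:9]=[CH2:7]>>C1OC[C@H:2]2[C@H:6]1[CH:8]=[CH:9][CH2:7][CH2:1]2`. C7-C1 forms and C6-C2 forms. C9-C8 rises to a double bond, while C7-C9, C8-C6 and C1-C2 each drop to a single bond. The product `C1=C[C@H]2COC[C@@H]2CC1` is bicyclic: a cyclohexene fused to a five-membered ring that contains the oxygen. The path treated here is the one whose transition state has the trans shape.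

From the structures alone, the forecaster reasoned that neither the diene nor the alkene carries a group that would polarise the pair. It therefore expected a barrier like that of a plain cycloaddition of unsubstituted partners, which might be pushed up somewhat by the demands of the short tether in the trans arrangement. The forecaster argued that C6 and C2 would be kept close by the chain, whereas C7 and C1 would have to swing toward each other. C6-C2 was accordingly expected to change before C7-C1. Both bonds should nonetheless close in a single passage, with no intermediate expected between them. The forecaster thought that the transition state should lie midway, since it judged the reaction to be neither strongly driven nor strongly polarised.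

Two conventions are needed for following the path: what follows is electronic energy at B3LYP-D3(BJ)/def2-SVP in the gas phase wherever nothing else is named, with each barrier counted from the minimum at the reactant end of the path, and bond orders are Wiberg bond orders in the IAO basis. The place to look at is the top of the profile, and there the two carbon-carbon contacts that close the six-membered ring: at 47% of the stretch of the path in which the bonds change the electronic energy at B3LYP-D3(BJ)/def2-SVP in the gas phase is 17.9 kcal/mol above the minimum at the reactant end of the path, with C7-C1 at 2.32 Å (bond order 0.35), C6-C2 at 2.18 Å (0.35). The height of this point corresponds to a 17.9 kcal/mol barrier in electronic energy above the minimum at the reactant end of the path at B3LYP-D3(BJ)/def2-SVP in the gas phase. A single-point energy on the same geometry yields a 22.2 kcal/mol barrier in electronic energy above the minimum at the reactant end of the path at ωB97M-V/def2-TZVP//B3LYP-D3(BJ)/def2-SVP in the gas phase. On the height, the blind forecast of 25.0 kcal/mol for the barrier in electronic energy above the minimum at the reactant end of the path at B3LYP-D3(BJ)/def2-SVP in the gas phase was 7.1 kcal/mol too high. As for where the saddle point stands among the bond changes, the blind forecast that the transition state would be central does not hold: judged by how far the bond changes have come, the transition state is early.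

What remains to inspect is the product end of the path, with the same two contacts in view: at 98% of the stretch of the path in which the bonds change the electronic energy at B3LYP-D3(BJ)/def2-SVP in the gas phase is 24.1 kcal/mol below the minimum at the reactant end of the path, with C7-C1 at 1.72 Å (bond order 0.95), C6-C2 at 1.65 Å (0.91). The blind forecast that the path would run in one stage holds: the path runs in one stage. Regarding the sequence of the two new bonds, the forecast that C6-C2 would change before C7-C1 along the path stays open: the calculation does not settle it.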